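Look at the two molecules before anything else. The azide `N#CC[N:2]=[N+:9]=[N-:8]` carries a cyanomethyl group on N2, then comes the central N9, then the terminal N8, which bears no substituent. The alkene `C[C:7](C#N)=[CH2:5]` has a methyl group and a cyano group on C7, while C5 is a plain methylene end. What must happen? N2-C7 forms and N8-C5 forms, and the result is `C[C@@:7]1(C#N)[CH2:5][N:8]=[N:9][N:2]1CC#N`, whose ring counts five members, with C7 now holding four substituents other than hydrogen.

How high would you put the climb from the drawings alone? The forecaster reasoned, mistakenly, that the cyano group on the alkene makes the pairing of N8 with C5 electronically favourable; that group makes C5 electrophilic, and the azide's nucleophilic end is N2, not N8. It expected a cost at C7, since methyl and cyano would have to bend back as that carbon pyramidalises. The forecaster thought the cyanomethyl group on N2 would push the barrier up a little. For the reaction energy, the forecaster argued that two pi bonds are traded for two sigma bonds. It expected the release to be tempered because the azide would give up stabilisation and the product would keep a weak nitrogen-nitrogen single bond.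

Now a convention, stated once: barriers are counted from the separated molecules; unless something else is named they are given in electronic energy, in the gas phase, at ωB97M-V/def2-TZVP//B3LYP-D3(BJ)/def2-SVP. For this saddle point, where the reacting atoms make a ring of five, the calculation gives a 19.2 kcal/mol barrier in electronic energy above the separated molecules at ωB97M-V/def2-TZVP//B3LYP-D3(BJ)/def2-SVP in the gas phase. On the barrier, the blind forecast of 21.0 kcal/mol for the barrier in electronic energy above the separated molecules at ωB97M-V/def2-TZVP//B3LYP-D3(BJ)/def2-SVP in the gas phase lies 1.8 kcal/mol over the calculated value and counts as a hit. The far side of the step shows a reaction energy in electronic energy between the separate, relaxed molecules of the two sides at ωB97M-V/def2-TZVP//B3LYP-D3(BJ)/def2-SVP in the gas phase that comes to -28.2 kcal/mol. The blind forecast of -22.0 kcal/mol for the reaction energy in electronic energy between the separate, relaxed molecules of the two sides at ωB97M-V/def2-TZVP//B3LYP-D3(BJ)/def2-SVP in the gas phase lies 6.2 kcal/mol over the calculated value.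

From where else can you count? The two partners form a complex on their way in, and from it you find a 27.0 kcal/mol barrier in electronic energy above the complex of the two partners at ωB97M-V/def2-TZVP//B3LYP-D3(BJ)/def2-SVP in the gas phase. At the level of the geometry itself, counted from the complex of the two partners the barrier in electronic energy at B3LYP-D3(BJ)/def2-SVP in the gas phase is 10.4 kcal/mol higher than counted from the separated molecules. One caution: in a basis of this size each partner borrows the other's basis functions once the two are close, which lowers the complex and the transition state by a few kcal/mol against the separated molecules (basis-set superposition).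

What do other levels say on the same geometries? Side by side, the barrier in electronic energy above the separated molecules in the gas phase, always with the saddle point and the minima on both sides as optimised at B3LYP-D3(BJ)/def2-SVP, comes to 12.5 kcal/mol at B3LYP-D3(BJ)/def2-SVP, 17.9 kcal/mol at M06-2X/6-311+G(d,p), 12.1 kcal/mol at PBE0-D3(BJ)/def2-SVP, 16.6 kcal/mol at ωB97X-D/def2-SVP and 19.2 kcal/mol at ωB97M-V/def2-TZVP. Taking the shifts one at a time, in electronic energy in the gas phase, the change from B3LYP-D3(BJ)/def2-SVP to PBE0-D3(BJ)/def2-SVP//B3LYP-D3(BJ)/def2-SVP moves the barrier, counted from the separated molecules, by 0.4 kcal/mol, which counts as about the same. Next, in electronic energy in the gas phase, the change from B3LYP-D3(BJ)/def2-SVP to ωB97X-D/def2-SVP//B3LYP-D3(BJ)/def2-SVP raises the barrier, counted from the separated molecules, by 4.1 kcal/mol. And finally, in electronic energy in the gas phase, the change from B3LYP-D3(BJ)/def2-SVP to M06-2X/6-311+G(d,p)//B3LYP-D3(BJ)/def2-SVP raises the barrier, counted from the separated molecules, by 5.4 kcal/mol.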